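In `C1CC1/[CH:6]=[S+:4]/[O-:3].CC(=O)[C:9]#[CH:2]>>CC(=O)[C:9]1=[CH:2][O:3][S:4][C@@H:6]1C1CC1`, a cyclopropyl group sits on C6, the carbon of the sulfine, and O3 sits on S4, the sulfur next to C6. On the alkyne an acetyl group sits on C9, while C2, at the other end of the triple bond, carries one hydrogen. As drawn, from left to right, this step is a 1,3-dipolar cycloaddition of a sulfine (a thiocarbonyl oxide) to an alkyne.

Reading the two sides against each other, C6-C9 and O3-C2 are the new bonds, and C6-S4 drops to a single bond. C9-C2, a triple bond on the left, stands as a double bond on the right. The product as drawn is a five-membered ring, closed through C9, C2, O3, S4 and C6, with the acetyl group on C9 and the cyclopropyl group on C6. At the saddle point the reacting atoms form a ring of five atoms. The saddle point and the minima on both sides were optimised at B3LYP-D3(BJ)/def2-SVP in the gas phase, and every other level discussed below is a single point on those geometries.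

What is open here is numerical. How high is the barrier to this step, what is its reaction energy, and how far do the two numbers differ from one level to the next?

Energies are given in electronic energy at B3LYP-D3(BJ)/def2-SVP in the gas phase, unless something else is named, and a barrier is counted from the separated molecules. The optimised structures give a 5.0 kcal/mol barrier in electronic energy above the separated molecules at B3LYP-D3(BJ)/def2-SVP in the gas phase. For the step as a whole the calculation finds a reaction energy of -72.9 kcal/mol in electronic energy between the separate, relaxed molecules of the two sides at B3LYP-D3(BJ)/def2-SVP in the gas phase.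

What becomes of these two numbers with another basis set? On the same geometries the calculation has a 5.3 kcal/mol barrier in electronic energy above the separated molecules at B3LYP-D3(BJ)/6-31G(d)//B3LYP-D3(BJ)/def2-SVP in the gas phase. Beside it stands a reaction energy of -70.5 kcal/mol in electronic energy between the separate, relaxed molecules of the two sides at B3LYP-D3(BJ)/6-31G(d)//B3LYP-D3(BJ)/def2-SVP in the gas phase. Going from B3LYP-D3(BJ)/def2-SVP to B3LYP-D3(BJ)/6-31G(d)//B3LYP-D3(BJ)/def2-SVP, in electronic energy in the gas phase, moves the barrier, counted from the separated molecules, by 0.3 kcal/mol, which counts as about the same.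

Which numbers does a second level on that basis set give? On those geometries it returns a 14.4 kcal/mol barrier in electronic energy above the separated molecules at B3LYP/6-31G(d)//B3LYP-D3(BJ)/def2-SVP in the gas phase. The two sides of the step stand at a reaction energy of -62.0 kcal/mol in electronic energy between the separate, relaxed molecules of the two sides at B3LYP/6-31G(d)//B3LYP-D3(BJ)/def2-SVP in the gas phase. Going from B3LYP-D3(BJ)/def2-SVP to B3LYP/6-31G(d)//B3LYP-D3(BJ)/def2-SVP, in electronic energy in the gas phase, raises the barrier, counted from the separated molecules, by 9.4 kcal/mol.

How do matters stand with another functional and another basis set in one stroke? The barrier now comes out as a 10.5 kcal/mol barrier in electronic energy above the separated molecules at M06-2X/6-311+G(d,p)//B3LYP-D3(BJ)/def2-SVP in the gas phase. For the two sides there is a reaction energy of -69.4 kcal/mol in electronic energy between the separate, relaxed molecules of the two sides at M06-2X/6-311+G(d,p)//B3LYP-D3(BJ)/def2-SVP in the gas phase. Going from B3LYP-D3(BJ)/def2-SVP to M06-2X/6-311+G(d,p)//B3LYP-D3(BJ)/def2-SVP, in electronic energy in the gas phase, raises the barrier, counted from the separated molecules, by 5.5 kcal/mol.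

The last two levels form a pair: one name of a functional, two basis sets. The former level comes to a 10.2 kcal/mol barrier in electronic energy above the separated molecules at ωB97X-D/def2-SVP//B3LYP-D3(BJ)/def2-SVP in the gas phase. Its counterpart for the two sides is a reaction energy of -76.9 kcal/mol in electronic energy between the separate, relaxed molecules of the two sides at ωB97X-D/def2-SVP//B3LYP-D3(BJ)/def2-SVP in the gas phase. Going from B3LYP-D3(BJ)/def2-SVP to ωB97X-D/def2-SVP//B3LYP-D3(BJ)/def2-SVP, in electronic energy in the gas phase, raises the barrier, counted from the separated molecules, by 5.1 kcal/mol. The other basis set of the pair remains to be read. On the same geometries the second level comes to an 18.9 kcal/mol barrier in electronic energy above the separated molecules at ωB97X-D/def2-TZVP//B3LYP-D3(BJ)/def2-SVP in the gas phase. Beside it stands a reaction energy of -57.1 kcal/mol in electronic energy between the separate, relaxed molecules of the two sides at ωB97X-D/def2-TZVP//B3LYP-D3(BJ)/def2-SVP in the gas phase. Going from B3LYP-D3(BJ)/def2-SVP to ωB97X-D/def2-TZVP//B3LYP-D3(BJ)/def2-SVP, in electronic energy in the gas phase, raises the barrier, counted from the separated molecules, by 13.9 kcal/mol.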